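An acetyl group, a hydroxyl group and an amino group sit on or next to the reacting atoms of `C[C:9](=O)[NH:3]/[C:2](O)=[N:4]/N>>[H]/[N:3]=[C:2](\O)[N:4](N)[C:9](C)=O`. The class of this step gathers steps that start from one molecule, drawn from a public data set and recomputed at one level, in each of which, as here, a carbon-nitrogen bond forms, a carbon-nitrogen bond breaks, a carbon-nitrogen single bond becomes a double bond and a carbon-nitrogen double bond becomes a single bond. In the steps of one class the same bonds change and the same ones share an atom; the members have at most 9 non-hydrogen atoms. The reactant is an open chain with the reacting atoms in the order C9, N3, C2, N4. C9 is the carbonyl carbon of the acetyl group: it bears a methyl group and a doubly bonded oxygen, and its third bond runs to N3. N3 carries one hydrogen and joins C9 to C2. C2 bears the hydroxyl group and stands between the two nitrogens N3 and N4, bonded to N3 by a single bond and to N4 by a double bond. N4 has the amino group as its other neighbour, so the chain ends in two adjacent nitrogens. N3-C9 breaks and C9-N4 forms in the same step. N3-C2 rises to a double bond and C2-N4 drops to a single bond. At the saddle point the reacting atoms C9, N3, C2 and N4 form a ring of four atoms. New in the product is the branch at N4, which now bears C9, C2 and the amino group; N3 is now a terminal nitrogen with one hydrogen, doubly bonded to C2. Both barriers count from the minimum at the reactant end of the path, at B3LYP-D3(BJ)/def2-SVP, with geometries and harmonic frequencies of that level, as an ideal gas at 298.15 K and 1 atm; in this class one molecule passes through the saddle point. From electronic to Gibbs free energy a barrier adds three changes: zero-point energy, thermal enthalpy, and entropy times minus the temperature. -0.2 kcal/mol: that is the correction of this step, whose barrier is 35.9 kcal/mol in electronic energy and 35.7 kcal/mol in free energy. 76 of this class's steps give a median correction of -1.8 kcal/mol; their middle four fifths span -3.2 kcal/mol to -0.7 kcal/mol; the step told here lies over that range. An estimate for a further step of the class: its electronic barrier with 1.8 kcal/mol taken off, give or take 1.4 kcal/mol; at least four counted steps in five bear that out. 35.9 kcal/mol less 1.8 kcal/mol leaves 34.1 kcal/mol; computed: 35.7 kcal/mol; the gap, 1.6 kcal/mol, lies outside the margin.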